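Look at the reaction as drawn, `c1cc(/[CH:8]=[CH:6]\[O:3][CH2:9][C:7]#[CH:2])co1>>c1cc([C@H:8]([CH:2]=[C:7]=[CH2:9])[CH:6]=[O:3])co1`, and read off the groups at its reacting atoms. On the left, C8 bears the furan ring and one hydrogen, C6 bears O3 and one hydrogen, and these two carbons share a double bond with the furan ring and O3 on the same side of it.

As drawn, from left to right, this step is a propargyl Claisen-type [3,3]-sigmatropic rearrangement to an allene.

What else sits along the chain? O3 leads to C9, a methylene carbon, and C9 is joined to C7, which holds the triple bond to C2, a terminal carbon with one hydrogen. So the chain C8, C6, O3, C9, C7, C2 has six atoms, and C8 and C2 stand at its two ends. The furan ring is joined through a ring carbon one atom removed from the ring oxygen, and it is drawn the same on both sides. Neither structure carries a formal charge, and both hold the same atoms.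

Which bonds change? One bond forms: C8-C2, a new carbon-carbon bond between the two ends of the chain. One bond breaks: O3-C9, the carbon-oxygen bond in the middle of the chain. The other four change their order. C8-C6 drops to a single bond, and C6-O3 rises to a double bond. C7-C2 drops to a double bond, and C9-C7 rises to a double bond.

And what is new in the product? C6 is now an aldehyde carbon, C2, C7 and C9 make up an allene with its methylene end at C9, and C8 is a stereocentre drawn with one definite configuration, bearing hydrogen, the furan ring, the aldehyde carbon and the allene carbon C2. All six changes belong to the same step, and at the saddle point the reacting atoms form a ring of six atoms.

Both barriers count from the reactant at its lowest located minimum, at B3LYP-D3(BJ)/def2-SVP, with geometries and harmonic frequencies of that level, as an ideal gas at 298.15 K and 1 atm; in this class one molecule passes through the saddle point.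

Added here are the changes in zero-point energy and thermal enthalpy and the entropy term, which is minus the temperature times the change in entropy.

In electronic energy 27.6 kcal/mol, in free energy 27.7 kcal/mol: this reaction's correction comes to +0.1 kcal/mol.

The entropy term alone comes to +2.5 kcal/mol: a single molecule keeps its translation and nearly all its rotation on the way to the saddle point.

In the 177 reactions counted for this class the median correction is -0.6 kcal/mol, four in five from -1.4 kcal/mol to +0.5 kcal/mol; here it lies inside that range.

A margin of 1.1 kcal/mol around the electronic barrier less 0.6 kcal/mol took in at least four in five of these reactions: keep it for a further reaction.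

Here: 27.6 kcal/mol less 0.6 kcal/mol leaves 27.0 kcal/mol, against 27.7 kcal/mol computed: 0.7 kcal/mol apart, inside the margin.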